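A: The forecaster had the structures, the list of bonds that change, the level and the medium. It had no number of the calculation. The step it faced is `O=Cc1cccc(-[c:5]2[n:2][s:6][c:4](=O)[o:1]2)c1>>O=Cc1cccc([C:5]#[N+:2][S-:6])c1.O=[C:4]=[O:1]`.

B: What kind of step is that?

A: As drawn, from left to right, this step is a loss of carbon dioxide from a 1,3,4-oxathiazol-2-one to a nitrile sulfide.

B: What can be read off the drawing?

A: The heterocycle is a five-membered ring. Around that ring the atoms are C5, N2, S6, C4 and O1. C5 bears the aryl ring with its formyl group, and C4 bears the carbonyl oxygen. The drawn products show that C5-O1 and S6-C4 break. C5-N2 is a triple bond in the drawn nitrile sulfide, and C4-O1 is a double bond of carbon dioxide.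

B: What did the forecaster make of the two breaking bonds?

A: The forecaster judged S6-C4 to be long and weak. It expected that bond to stretch well beyond its normal length at the transition state. The forecaster judged C5-O1 to be shorter and stronger. It expected that bond to stretch less. The forecaster guessed one length for each bond.

B: And the height of the barrier?

A: The forecaster argued that the barrier would be the price of breaking two bonds. It expected the growing carbon dioxide and the developing triple bond to pay part of that price. It guessed a figure from that balance.

B: Where should the transition state sit on the path?

A: The forecaster pictured the nitrile sulfide as a high-energy dipole. It expected the products to lie above the reactant, and it reasoned that this would push the transition state toward the product side. The forecaster concluded that the transition state would be late.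

B: Now the calculation. What does the path look like?

A: The path has a single stage. What follows is electronic energy at M06-2X/def2-TZVP on geometries from B3LYP-D3(BJ)/def2-SVP in the gas phase wherever nothing else is named, with each barrier counted from the minimum at the reactant end of the path. For the height of the climb, the barrier in electronic energy above the minimum at the reactant end of the path in the gas phase, always with the saddle point and the minima on both sides as optimised at B3LYP-D3(BJ)/def2-SVP, comes to 34.5 kcal/mol at B3LYP-D3(BJ)/def2-SVP, 35.1 kcal/mol at B3LYP-D3(BJ)/6-31G(d), 34.1 kcal/mol at B3LYP-D3(BJ)/def2-TZVP, 41.3 kcal/mol at ωB97X-D/def2-SVP and 41.2 kcal/mol at M06-2X/def2-TZVP. The blind forecast of 33.0 kcal/mol for the barrier in electronic energy above the minimum at the reactant end of the path at M06-2X/def2-TZVP//B3LYP-D3(BJ)/def2-SVP in the gas phase lies 8.2 kcal/mol under the calculated value.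

B: And the step as a whole?

A: For the whole step the calculation has a reaction energy in electronic energy between the minima at the two ends of the path at M06-2X/def2-TZVP//B3LYP-D3(BJ)/def2-SVP in the gas phase that comes to 13.7 kcal/mol.

B: Does a surrounding continuum move the barrier?

A: Going from the gas phase to the SMD (solvation model based on density) continuum model of acetonitrile at B3LYP-D3(BJ)/def2-SVP, in electronic energy, lowers the barrier, counted from the reactant at its lowest located minimum, by 1.6 kcal/mol. Next, going from the gas phase to the SMD (solvation model based on density) continuum model of toluene at B3LYP-D3(BJ)/def2-SVP, in electronic energy, moves the barrier, counted from the reactant at its lowest located minimum, by 0.9 kcal/mol, which counts as about the same.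

B: Take the geometry, one breaking bond at a time.

A: The optimised structures start from C5-O1 at 1.37 Å at the reactant end of the path and arrive at C5-O1 at 2.04 Å at the transition state. The forecast of 1.95 Å for C5-O1 is 0.09 Å shorter than the calculated value and counts as a hit.

B: And the bond to sulfur?

A: Here the path starts from S6-C4 at 1.79 Å at the reactant end of the path and arrives at S6-C4 at 2.21 Å at the transition state. The forecast of 2.45 Å for S6-C4 is 0.24 Å longer than the calculated value. The guess that C5-O1 would stretch less than S6-C4 does not hold: C5-O1 stretches more.

B: What do the electrons show at the saddle point?

A: Charges are IAO charges and bond orders are Wiberg bond orders in the IAO basis, at B3LYP-D3(BJ)/def2-SVP. The path takes O1 from -0.30 e on O1 at the reactant end of the path to -0.43 e on O1 at the transition state. It takes S6 from 0.36 e on S6 at the reactant end of the path to 0.11 e on S6 at the transition state.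

B: And the four bonds on the list?

A: The computed structure has a C5-O1 bond order of 0.27 and an S6-C4 bond order of 0.51. Beside them stand a C5-N2 bond order of 2.22 and a C4-O1 bond order of 1.54.

B: How far along does that put each breaking bond?

A: C5-O1 stands at 74% of its change in bond order, and S6-C4 stands at 51% of its change in bond order. The two breaking bonds have made 62% of their change in bond order on average. The blind forecast that the transition state would be late holds: the transition state is late.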